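In `Cl[C:2]#[N+:6][O-:5]` a chlorine atom sits directly on C2, and C2 is joined by a triple bond to N6, which carries the formal positive charge; O5, bonded to N6, carries the formal negative charge. In `COC[C:3]#[N:1]` the cyano carbon C3 bears a methylene group, and that methylene group bears a methoxy group, placing the ether oxygen two bonds from C3. The cyano nitrogen N1 carries no substituent. The reaction as drawn is `Cl[C:2]#[N+:6][O-:5].COC[C:3]#[N:1]>>COC[c:3]1[o:5][n:6][c:2](Cl)[n:1]1`. The step drawn here, read from left to right, is a 1,3-dipolar cycloaddition of a nitrile oxide to a nitrile.

The nitrile oxide brings the three-atom chain C2, N6 and O5 to the step, with C2 and O5 as its two ends. The nitrile brings the two atoms C3 and N1. Two bonds form. C2-N1 joins the chlorine-bearing carbon to the cyano nitrogen, and O5-C3 joins the oxygen of the nitrile oxide to the cyano carbon. At the saddle point the reacting atoms form a ring of five atoms. The chlorine atom and the methoxymethyl group are outside the list of bonds that change: each is a substituent on a reacting carbon and nothing else.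

The product `COC[c:3]1[n:1][c:2](Cl)[n:6][o:5]1` holds a new five-membered ring of one oxygen, two nitrogens and two carbons, and it is uncharged as drawn. In it C2 bears the chlorine atom between N6 and N1, C3 bears the methoxymethyl group between N1 and O5, and O5 keeps N6 as a ring neighbour. Neither C2-N6 nor N1-C3 remains a triple bond.

The geometries come from B3LYP-D3(BJ)/def2-SVP; the barriers, electronic energies in the gas phase, count from the separated molecules. From B3LYP-D3(BJ)/def2-SVP to B3LYP-D3(BJ)/def2-TZVP this step's barrier goes from 5.4 kcal/mol to 7.5 kcal/mol: by +2.1 kcal/mol. That move has a median of +2.6 kcal/mol in its class (63 steps computed alike) and runs from +1.9 kcal/mol to +3.4 kcal/mol in eight of ten: this step lies inside that span. A next step of this class computed alike: its barrier at B3LYP-D3(BJ)/def2-SVP plus the class's median, give or take 0.8 kcal/mol, is what to expect at B3LYP-D3(BJ)/def2-TZVP: it held in eight of ten or more of these steps. On this step itself 5.4 kcal/mol with the median added gives 8.0 kcal/mol, 0.5 kcal/mol from the 7.5 kcal/mol at B3LYP-D3(BJ)/def2-TZVP: within that allowance; without the median added the miss is 2.1 kcal/mol; this step is one of the 63 steps counted.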